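`CC(C)/[CH:9]=[CH:2]/[CH2:5][O:4][C:8](N(C)C)=[S:3]`

S3-C9 has to be made and O4-C5 has to be broken in `CC(C)/[CH:9]=[CH:2]/[CH2:5][O:4][C:8](N(C)C)=[S:3]>>CC(C)[C@@H:9]([CH:2]=[CH2:5])[S:3][C:8](N(C)C)=[O:4]`. As drawn, from left to right, this step is a [3,3] rearrangement of an O-allylic thiono compound to the S-allylic thiolo compound, drawn as one step. Take the left side atom by atom. O4 is bonded to C5, a methylene end, and to C8; C8 also carries S3 by a double bond and bears a dimethylamino group. C5 is joined to C2, and C2 is double-bonded to C9, which bears an isopropyl group. On the right side S3 is bonded to C9, C8 carries O4 by a double bond, and C2 and C5 share the double bond. The drawing also demands changes in the bonds between these atoms: C8-O4 rises to a double bond, S3-C8 drops to a single bond, C5-C2 rises to a double bond and C2-C9 drops to a single bond. Walk round from S3 through C8, O4, C5 and C2 to C9 and back to S3: at the transition state the reacting atoms form a ring of six atoms, a chair in the calculation.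

Heights and distances have to come from the calculation. Bond orders are Wiberg bond orders in the IAO basis. Unless the sentence names something else, read every energy as electronic energy at B3LYP-D3(BJ)/def2-SVP in the gas phase and every barrier as measured from the minimum at the reactant end of the path.

Look at S3 and C9, then at O4 and C5: how far apart do they stand, and at what energy? 3% of the way along the stretch of the path in which the bonds change, the electronic energy at B3LYP-D3(BJ)/def2-SVP in the gas phase lies 17.9 kcal/mol above the minimum at the reactant end of the path; S3-C9 measures 2.82 Å (bond order 0.05), O4-C5 measures 1.51 Å (0.83).

How high is the climb that S3 and C9 have to pay for? The calculation gives a barrier that comes to 26.4 kcal/mol in electronic energy above the minimum at the reactant end of the path at B3LYP-D3(BJ)/def2-SVP in the gas phase. Beside it stands a barrier that comes to 32.1 kcal/mol in electronic energy above the minimum at the reactant end of the path at ωB97M-V/def2-TZVP//B3LYP-D3(BJ)/def2-SVP in the gas phase.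

And where does that transition state lie? The transition state comes at 32% of the stretch of the path in which the bonds change. Judged by how far the bond changes have come at the transition state, 42% on average (under 40% early, over 60% late), the transition state is central; the per cent of the stretch says where it lies on the way, which is another measure.

Which bond has gone further there, S3-C9 or O4-C5? O4-C5 is further along than S3-C9 at the transition state.

One point is thin evidence: do the two bonds change together or one after the other along the whole stretch? Along the path S3-C9 lags behind O4-C5. By what marks? O4-C5 has made half of its change by 30% of the stretch of the path in which the bonds change, and S3-C9 has made half of its change by 49% of that stretch. Along the path the bonds change in one stage.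

What do the lengths of S3-C9 and O4-C5 say at the point where S3-C9 has reached that mark? 49% of the way along the stretch of the path in which the bonds change, the electronic energy at B3LYP-D3(BJ)/def2-SVP in the gas phase lies 24.0 kcal/mol above the minimum at the reactant end of the path; S3-C9 measures 2.52 Å (bond order 0.48), O4-C5 measures 2.14 Å (0.19).

The path goes on beyond the point at 49% of that stretch: the energy there is still 27.1 kcal/mol above the minimum at the product end of the path. The calculation finds a reaction energy that comes to -3.1 kcal/mol in electronic energy between the minima at the two ends of the path at B3LYP-D3(BJ)/def2-SVP in the gas phase.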